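Student: What does this step do, `COC(=O)O[C:7]1=[CH:3][C@@:4](C)([C:9](C)=O)[CH:2]=[CH:8]1>>COC(=O)O[C:7]1=[CH:8][C@H:2]([C:9](C)=O)[C:4](C)=[CH:3]1`, and how high is its barrier?

Tutor: On seeing these structures the forecaster thought that the acetyl group should be a good migrating group. Before we take that reasoning further, let us read the drawing together, slowly, because everything else rests on it. The ring in the drawing has five carbons. Walk around it from the quaternary carbon and you meet C4, C3, C7, C8 and C2, and then you are back at C4. In the reactant, C4 carries a methyl group and the acetyl group, whose carbonyl carbon is C9. C7 carries the oxygen of the methyl carbonate group, and the ring double bonds are C7-C3 and C2-C8.

Now compare the right-hand side. The acetyl group sits on C2, and the methyl group stays behind on C4. So C9-C4 breaks and C9-C2 forms. C4-C3 rises to a double bond and C8-C7 rises to a double bond, while C2-C8 drops to a single bond and C7-C3 drops to a single bond.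

The step drawn here, read from left to right, is a [1,5]-sigmatropic shift of an acyl group around a cyclopentadiene ring.

Back to the forecaster and its reasons. The forecaster reasoned that C9 could accept electron density from the diene at the transition state. It judged that this would make the shift easier. The forecaster argued that the shift would be hard in itself, but that the acyl group would compensate. From that balance it estimated a barrier. The forecaster pictured C9 bridging the C4 to C2 edge roughly symmetrically. It reasoned that the methyl group on C4 and the carbonate-bearing C7 would make the product diene more substituted and conjugated than the starting one, which is partly mistaken: the conjugation is the same on both sides, and only the methyl group makes the product diene more substituted. The transition state should therefore not be late, and the forecaster expected a central one. The forecaster thought that the ring would force C9 to bridge the two carbons, which would keep the partial bonds long and nearly equal. It expected the forming C9-C2 to be slightly longer than the breaking C9-C4.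

Now we can turn to the calculation, beginning with the energies. For all of them, the level is PBE0-D3(BJ)/def2-SVP//B3LYP-D3(BJ)/def2-SVP in the gas phase and the energies are given in free energy (low modes after Grimme, 1 M), unless something else is named; a barrier is counted from the reactant at its lowest located minimum. The two ends of the step are separated by a reaction energy in free energy (low modes after Grimme, 1 M) between the separate, relaxed molecules of the two sides at PBE0-D3(BJ)/def2-SVP//B3LYP-D3(BJ)/def2-SVP in the gas phase that comes to -3.8 kcal/mol.

How high is the pass between them? The crossing costs a 17.5 kcal/mol barrier in free energy (low modes after Grimme, 1 M) above the reactant at its lowest located minimum at PBE0-D3(BJ)/def2-SVP//B3LYP-D3(BJ)/def2-SVP in the gas phase. The blind forecast of 28.0 kcal/mol for the barrier in free energy (low modes after Grimme, 1 M) above the reactant at its lowest located minimum at PBE0-D3(BJ)/def2-SVP//B3LYP-D3(BJ)/def2-SVP in the gas phase lies 10.5 kcal/mol over the calculated value.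

Next, the geometry, taking the departing bond to begin with. On the reactant side we find C9-C4 measuring 1.56 Å at the reactant end of the path. The optimised transition state has C9-C4 measuring 1.94 Å at the transition state. The forecast of 2.05 Å for C9-C4 is 0.11 Å longer than the calculated value and counts as a hit.

Then the new bond, read from its finished form. The product side has C9-C2 measuring 1.55 Å at the product end of the path. The transition state shows C9-C2 measuring 1.95 Å at the transition state. The forecast of 2.15 Å for C9-C2 is 0.20 Å longer than the calculated value. C9-C2 at the transition state, 1.95 Å, and C9-C4, 1.94 Å, are about the same.

That leaves the question of how far the bonds have come, and lengths alone will take us only part of the way. The bond orders are of Wiberg's kind, in the IAO basis and the charges are IAO charges, at B3LYP-D3(BJ)/def2-SVP. Along the path the bonds change in one stage. At the transition state the calculation has a bond order of 0.41 for C9-C4 at the transition state and a bond order of 0.40 for C9-C2. Around the ring we meet a bond order of 1.30 for C4-C3 and a bond order of 1.38 for C8-C7. Beside them stand a bond order of 1.36 for C2-C8 and a bond order of 1.41 for C7-C3.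

Put those bond orders on the scale between the two ends of the path. C9-C2 has covered 42% of the way to its product bond order. C9-C4 has covered 56% of the way to its product bond order. The two forming and breaking bonds have made 49% of their change in bond order on average. The two bonds also come with a synchronicity of 0.85 at the transition state.

On the position of the transition state along the path, the blind forecast that the transition state would be central holds: this is a central transition state.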